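Let us look at what sits where on the board: `C[Si](C)(C)[c:3]1c(=O)o[cH:9][cH:6][cH:1]1.Br[C:5]#[CH:4]>>C[Si](C)(C)[C@@:3]12C(=O)O[C@@H:9]([CH:6]=[CH:1]1)[C:5](Br)=[CH:4]2`. C3 carries the trimethylsilyl group and stands next to the carbonyl carbon. C9 carries a hydrogen and is bonded to the ring oxygen. On the other partner, C5 carries the bromine and C4 a hydrogen. The step drawn here, read from left to right, is a Diels-Alder reaction of a 2-pyrone with an alkyne. We see two new bonds in the drawing: C3-C4 forms and C9-C5 forms. Within the ring, C1-C6 rises to a double bond, while C3-C1 and C6-C9 each drop to a single bond. C4-C5 goes from a triple to a double bond.

Before any number, how high should the climb be? The pyrone should give up some delocalization on reacting, and the forecaster judged the bromoalkyne a weak partner. The forecaster reasoned that the trimethylsilyl group on C3 would raise the barrier somewhat. The forecaster expected a sluggish step, with a barrier somewhat above that of an ordinary diene and alkene. For the overall energy, two sigma bonds in place of two pi bonds should pay handsomely. The forecaster reasoned that the lost delocalization and the bicyclic framework would take some of that back. The forecaster expected a clearly exothermic step, though less so than with a plain diene.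

We need a convention now: unless something else is named, an energy here is an electronic energy at ωB97M-V/def2-TZVP on geometries from B3LYP-D3(BJ)/def2-SVP in the gas phase, and a barrier is counted from the separated molecules. The calculation finds a 23.3 kcal/mol barrier in electronic energy above the separated molecules at ωB97M-V/def2-TZVP//B3LYP-D3(BJ)/def2-SVP in the gas phase. The blind forecast of 27.0 kcal/mol for the barrier in electronic energy above the separated molecules at ωB97M-V/def2-TZVP//B3LYP-D3(BJ)/def2-SVP in the gas phase lies 3.7 kcal/mol over the calculated value.

Now we walk through the kinds of energy for this same saddle point. Zero-point energy gives a 23.8 kcal/mol barrier in electronic energy with zero-point energy above the separated molecules at ωB97M-V/def2-TZVP//B3LYP-D3(BJ)/def2-SVP in the gas phase. With enthalpy we write down a 23.2 kcal/mol barrier in enthalpy above the separated molecules at ωB97M-V/def2-TZVP//B3LYP-D3(BJ)/def2-SVP in the gas phase. Going from electronic energy to free energy (harmonic, 1 atm) at B3LYP-D3(BJ)/def2-SVP in the gas phase raises the barrier, counted from the separated molecules, by 12.1 kcal/mol. On that footing the board carries a 35.4 kcal/mol barrier in free energy (harmonic, 1 atm) above the separated molecules at ωB97M-V/def2-TZVP//B3LYP-D3(BJ)/def2-SVP in the gas phase.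

Grimme's treatment of low modes gives each vibration an entropy between that of a harmonic oscillator and that of a free rotor, closer to the rotor the softer the vibration, while zero-point energy and enthalpy stay harmonic. With that treatment we have a 35.9 kcal/mol barrier in free energy (low modes after Grimme, 1 atm) above the separated molecules at ωB97M-V/def2-TZVP//B3LYP-D3(BJ)/def2-SVP in the gas phase. The standard state is our remaining choice, and the harmonic treatment there gives a 33.5 kcal/mol barrier in free energy (harmonic, 1 M) above the separated molecules at ωB97M-V/def2-TZVP//B3LYP-D3(BJ)/def2-SVP in the gas phase. The low-mode treatment in that standard state gives a 34.0 kcal/mol barrier in free energy (low modes after Grimme, 1 M) above the separated molecules at ωB97M-V/def2-TZVP//B3LYP-D3(BJ)/def2-SVP in the gas phase.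

Where does the step lead? We find a -32.7 kcal/mol reaction energy in electronic energy between the minima at the two ends of the path at B3LYP-D3(BJ)/def2-SVP in the gas phase. Next on the board comes a -36.5 kcal/mol reaction energy in electronic energy between the minima at the two ends of the path at ωB97M-V/def2-TZVP//B3LYP-D3(BJ)/def2-SVP in the gas phase. The separated molecules give a -42.0 kcal/mol reaction energy in electronic energy between the separate, relaxed molecules of the two sides at ωB97M-V/def2-TZVP//B3LYP-D3(BJ)/def2-SVP in the gas phase. The blind forecast of -28.0 kcal/mol for the reaction energy in electronic energy between the separate, relaxed molecules of the two sides at ωB97M-V/def2-TZVP//B3LYP-D3(BJ)/def2-SVP in the gas phase lies 14.0 kcal/mol over the calculated value.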